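`Br[c:9]1[cH:1][cH:8]o[cH:4]1.C/[CH:2]=[CH:3]/C=O`

Let us put the bonds on the board. C8-C3 forms and C4-C2 forms; those are the two new bonds between the ring carbons next to the oxygen of `Br[c:9]1[cH:1][cH:8]o[cH:4]1` and the alkene carbons of `C/[CH:2]=[CH:3]/C=O`. Inside the bromofuran, C8-C1 drops to a single bond and C9-C4 drops to a single bond, while C1-C9 rises to a double bond. In the enal, C3-C2 drops to a single bond. What we end up drawing is the oxygen-bridged bicycle `C[C@H:2]1[C@@H:4]2O[C@@H:8]([CH:1]=[C:9]2Br)[C@@H:3]1C=O`, with bromine still on C9, the methyl group on C2 and the aldehyde group on C3.

At the saddle point the reacting atoms C8, C1, C9, C4, C2 and C3 form a ring of six atoms, and the arrangement we have is the exo one with the enal s-cis. We located that saddle point, and the minima on both sides of it, by optimisation at B3LYP-D3(BJ)/def2-SVP in the gas phase. Every other level we write down is a single point on those same structures.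

Now the questions. How high is the barrier at the geometry's own level? What do the two other levels give for it? And by how much does each of them differ from the starting value?

We need a convention for the energies before we write any: the level is B3LYP-D3(BJ)/def2-SVP in the gas phase and the energies are given in electronic energy, unless something else is named; a barrier is counted from the separated molecules.

We begin with the level of the optimisation, where we find a 16.5 kcal/mol barrier in electronic energy above the separated molecules at B3LYP-D3(BJ)/def2-SVP in the gas phase. Next we write a 26.0 kcal/mol barrier in electronic energy above the separated molecules at B3LYP/6-31G(d)//B3LYP-D3(BJ)/def2-SVP in the gas phase. The third entry on the board is a 20.9 kcal/mol barrier in electronic energy above the separated molecules at M06-2X/def2-TZVP//B3LYP-D3(BJ)/def2-SVP in the gas phase.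

The reaction energies get their own corner of the board. In the same order of levels, the calculation gives a -7.9 kcal/mol reaction energy in electronic energy between the separate, relaxed molecules of the two sides at B3LYP-D3(BJ)/def2-SVP in the gas phase. Beside it stands a -0.5 kcal/mol reaction energy in electronic energy between the separate, relaxed molecules of the two sides at B3LYP/6-31G(d)//B3LYP-D3(BJ)/def2-SVP in the gas phase. The last of them is a -9.2 kcal/mol reaction energy in electronic energy between the separate, relaxed molecules of the two sides at M06-2X/def2-TZVP//B3LYP-D3(BJ)/def2-SVP in the gas phase.

That leaves the shifts of the barrier against the geometry's own level, again in the same order. In electronic energy in the gas phase, the change from B3LYP-D3(BJ)/def2-SVP to B3LYP/6-31G(d)//B3LYP-D3(BJ)/def2-SVP raises the barrier, counted from the separated molecules, by 9.5 kcal/mol. In electronic energy in the gas phase, the change from B3LYP-D3(BJ)/def2-SVP to M06-2X/def2-TZVP//B3LYP-D3(BJ)/def2-SVP raises the barrier, counted from the separated molecules, by 4.4 kcal/mol.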